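`[H]/N=[CH:2]\[O:8]/[CH:9]=N/[H]`

Bonds to make, bonds to break: you find them among C2, H9, C9 and O8 in `[H]/N=[CH:2]\[O:8]/[CH:9]=N/[H]>>N=[CH2:2].N=[C:9]=[O:8]`. A carbon-hydrogen bond forms, a carbon-hydrogen bond breaks, a carbon-oxygen bond breaks and a carbon-oxygen single bond becomes a double bond: this pattern the step shares with the other members of its class, steps that start from one molecule, all from two public data sets, all recomputed alike. The class takes in which changing bonds share an atom and leaves out all else in a structure; in size the members go up to 9 non-hydrogen atoms.

Now read the reactant with me. What is it? An open chain of five heavy atoms, nitrogen, carbon, oxygen, carbon, nitrogen, with O8 as the link in the middle. Each end of the chain is a carbon-nitrogen double bond, and each of the two nitrogens carries one hydrogen. What sits on the reacting carbons? C2 bears one hydrogen, its nitrogen and O8. C9 bears H9, its nitrogen and O8. The two carbons bear the same groups, but the double bond is drawn Z at C2 and E at C9, and that tells them apart. Where does H9 go? You see C9-H9 break and C2-H9 form. C2-O8 breaks as well, and that cuts the chain in two. C9-O8 rises to a double bond. At the saddle point the reacting atoms C2, O8, C9 and H9 make a ring of four atoms. What do you hold at the end? Two small molecules: methanimine, with two hydrogens on C2, and isocyanic acid, with C9 standing between two double bonds.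

Both barriers are electronic energies in the gas phase, counted from the minimum at the reactant end of the path, on geometries from B3LYP-D3(BJ)/def2-SVP. The barrier of this step: 67.4 kcal/mol at B3LYP-D3(BJ)/def2-SVP; 72.5 kcal/mol at ωB97M-V/def2-TZVP; the move, +5.1 kcal/mol. Eight of ten of the 64 steps of its class computed alike show a move between +1.3 kcal/mol and +4.9 kcal/mol, with a median of +2.5 kcal/mol: this step lies over the upper end of that span. Take the barrier at B3LYP-D3(BJ)/def2-SVP of a next step computed alike and add the median of its class; the barrier at ωB97M-V/def2-TZVP should lie within 2.4 kcal/mol of that: it held in eight of ten or more of these steps. Left as it stands, this step's 67.4 kcal/mol at B3LYP-D3(BJ)/def2-SVP lies 5.1 kcal/mol from its barrier at ωB97M-V/def2-TZVP; once the median is added the distance is 2.6 kcal/mol (the sum: 69.9 kcal/mol): outside the allowance. This step is one of the 64 steps counted.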